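`CO/[CH:4]=[CH:2]/[CH2:6][SiH:3](C)C>>CO[C@@H:4]([CH:2]=[CH2:6])[SiH:3](C)C`

`CC(C)(C)/[CH:4]=[CH:2]/[CH2:6][SiH:3](C)C>>CC(C)(C)[C@H:4]([SiH:3](C)C)[CH:2]=[CH2:6]`

As drawn, from left to right, either reaction is a 1,3-silyl shift of an allylsilane.

The single change between the two structures is the group on C4: a methoxy group, bonded through its oxygen, in the methoxy member, and a tert-butyl group, bonded through its quaternary carbon, in the tert-butyl member. The rest of the two reactants is drawn alike. C4 is joined by a double bond to C2, and C2 is joined by a single bond to the methylene carbon C6. C6 carries Si3, the silicon of a dimethylsilyl group, which also bears one hydrogen. The varied group and the silyl group therefore stand at opposite ends of the three-carbon chain. The same bond changes are drawn in both members. Si3-C4 forms and Si3-C6 breaks. C2-C4 drops to a single bond, and C6-C2 rises to a double bond. The varied group sits directly on a reacting atom: C4 is the carbon that gains the bond to Si3. In each product, C2 and C6 make up a terminal vinyl group on C4. C4 there bears four different substituents: hydrogen, the varied group, the dimethylsilyl group and the vinyl group. Each product is drawn as one enantiomer.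

No structure is optimised anew for the other kind of energy: geometries and harmonic frequencies are those of B3LYP-D3(BJ)/def2-SVP; every barrier below is computed at B3LYP-D3(BJ)/def2-SVP in the gas phase; no lower barrier is named where the two lie within 1.0 kcal/mol; a barrier means, for both members, the height above the reactant at its lowest located minimum; the zero-point-corrected energy is the electronic energy plus the zero-point energy of the harmonic vibrations.

The methoxy member's barrier stands at 57.5 kcal/mol and the tert-butyl member's at 52.1 kcal/mol in electronic energy; between the two lies a gap of 5.4 kcal/mol, the tert-butyl member being the lower.

The methoxy member comes to a barrier of 56.0 kcal/mol in the zero-point-corrected energy, the tert-butyl member to one of 51.1 kcal/mol; between the two lies a gap of 4.9 kcal/mol, the tert-butyl member being the lower.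

With the change of the kind of energy the methoxy member's barrier moves by -1.5 kcal/mol and the tert-butyl member's by -1.0 kcal/mol; taken as the tert-butyl member's barrier less the methoxy member's, the gap is -5.4 kcal/mol in electronic energy and -4.9 kcal/mol in the zero-point-corrected energy, a move of 0.5 kcal/mol.

For the 245 pairs counted in this class, which 186 reactions make up, by size, the median move is 1.0 kcal/mol for a barrier and 0.1 kcal/mol for a gap, and eight gaps of ten move by 0.2 kcal/mol or less; where the gap is called in electronic energy, in 158 pairs, the order holds in the zero-point-corrected energy in 152, turns in none and is too close to call in 6; the count holds this pair too.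

For a further pair of this class, the gap in electronic energy carries over to the zero-point-corrected energy as it is, within 0.2 kcal/mol in eight cases of ten; against a gap's 0.1 kcal/mol, a barrier's own median move is 1.0 kcal/mol: twice as much or more; these numbers leave aside how near the harmonic treatment comes to the truth.

With 0.5 kcal/mol, the move of this pair's gap lies beyond the 0.2 kcal/mol that eight of ten keep; the pair's order holds: the tert-butyl member has the lower barrier in electronic energy and in the zero-point-corrected energy.

How often such an estimate holds was counted on some computed cases of the class; for further cases it may hold less often.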